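Start with what the drawing shows. In `CC(=O)c1ccc([C@H:8]2[CH:5]=[CH:9][CH:4]=[CH:3]2)cc1` the ring carbon C8 is the one saturated position of a five-membered ring. It carries the hydrogen H8 and, as its other outside group, a benzene ring that has an acetyl group at the position opposite. On either side of C8 sit C5 and C3, each a ring carbon with one hydrogen of its own and each the end of a double bond. C9 and C4 complete the ring and are joined to one another by a single bond.

In the product `CC(=O)c1ccc([C:8]2=[CH:5][CH:9]=[CH:4][CH2:3]2)cc1` the hydrogen has moved to the neighbouring carbon. H8-C8 breaks and H8-C3 forms. The double bonds move round the ring with it. C8-C5 rises to a double bond, and C5-C9 drops to a single bond. C9-C4 rises to a double bond, and C4-C3 drops to a single bond. C3 is now the saturated carbon, holding two hydrogens, and the aryl group stands on a double-bonded carbon. The acetyl group and the benzene ring keep every bond they had.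

That leaves several things open. How high does the energy go while H8 crosses from C8 to C3? Where along the way does the top lie? How do the two bonds to H8 stand at a point on the reactant side, and how at a point close to the product end?

Two conventions are needed for the walk along the path. On the energies, barriers are counted from the minimum at the reactant end of the path; unless something else is named they are given in electronic energy, in the gas phase, at B3LYP-D3(BJ)/def2-SVP. On the bonding, charges are IAO charges and bond orders are Wiberg bond orders in the IAO basis.

The place to look on the reactant side is H8 itself, with its distance to the carbon it leaves and to the carbon it is heading for. There, 23% into the stretch of the path in which the bonds change, the electronic energy at B3LYP-D3(BJ)/def2-SVP in the gas phase stands at 14.1 kcal/mol above the minimum at the reactant end of the path; H8-C3 is 1.70 Å long (bond order 0.09), H8-C8 is 1.14 Å long (0.76).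

Next comes the question of the top of the path and its location. In the calculation, the transition state lies at 51% of the stretch of the path in which the bonds change. Put as a description, judged by how far the bond changes have come, the transition state is central. As for the manner in which the six changing bonds rearrange, along the path the bonds change in one stage.

Now the height. The hydrogen shift has a barrier of 22.8 kcal/mol in electronic energy above the minimum at the reactant end of the path at B3LYP-D3(BJ)/def2-SVP in the gas phase. A second energy evaluation on the same geometries yields a barrier of 24.1 kcal/mol in electronic energy above the minimum at the reactant end of the path at ωB97M-V/def2-TZVP//B3LYP-D3(BJ)/def2-SVP in the gas phase.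

What remains is the far side of the path, where the same two distances from H8 are again the thing to read, along with the energy that is still left above the starting minimum. Close to the product end, 97% into the stretch of the path in which the bonds change, the electronic energy at B3LYP-D3(BJ)/def2-SVP in the gas phase stands at 1.8 kcal/mol above the minimum at the reactant end of the path; H8-C3 is 1.13 Å long (bond order 0.85), H8-C8 is 1.84 Å long (0.04).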